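Start with the reaction as drawn, and look at which groups sit on the reacting atoms: `C/[N:3]=[C:7](\C)[O:9][c:1]1cccc(Br)c1>>C[N:3]([C:7](C)=[O:9])[c:1]1cccc(Br)c1`. As drawn, from left to right, this step is a Chapman rearrangement. What do you see on the left? The reactant is an aryl imidate. N3 carries a methyl group and is double-bonded to C7. C7 carries another methyl group and is single-bonded to O9, and O9 is bonded to C1. And what is C1? It is a carbon of a six-membered benzene ring, and a bromine atom stands on that ring meta to C1. What do you see on the right? The product is an amide: C7 is a carbonyl carbon with O9 as its oxygen, and O9 has C7 as its only partner. N3 bears three carbons: its methyl group, C7 and the ring carbon C1. Count the atoms on both sides and you find the same set, so the two molecules are isomers. Which bonds must change? The C1-N3 bond is new on the product side, and C1-O9 is gone. Between N3 and O9, the bond O9-C7 rises to a double bond and C7-N3 drops to a single bond. All energies are electronic energies in the gas phase; reaction energies are differences between the reactant and the product, each at its lowest located minimum; one set of geometries, optimised at B3LYP-D3(BJ)/def2-SVP, serves both levels. The reaction energy of this step is -20.7 kcal/mol at B3LYP-D3(BJ)/def2-SVP, -19.3 kcal/mol at ωB97M-V/def2-TZVP, a shift of +1.4 kcal/mol. For this class (151 counted steps), the shift has its median at +1.2 kcal/mol; 0.0 kcal/mol to +2.1 kcal/mol holds eight of ten; this step, one of those counted, lies inside that span. With a further step of this class in hand, add 1.2 kcal/mol to the value at B3LYP-D3(BJ)/def2-SVP, and the result estimates its reaction energy at ωB97M-V/def2-TZVP, usually to within 1.2 kcal/mol, that span's farthest reach from its median; the margin is on the shift between the two levels alone, not on how accurate either level is. This step by the rule: -20.7 kcal/mol plus 1.2 kcal/mol comes to -19.5 kcal/mol; the value computed at ωB97M-V/def2-TZVP is -19.3 kcal/mol, a gap of 0.2 kcal/mol, inside the margin.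

How often such an estimate holds was counted on some computed cases of the class; for further cases it may hold less often.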